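`CCC[CH2:1][C@H:9](C)[O:3][C:5](SC)=[S:6]`

I begin with the groups. C9 carries a methyl group, a hydrogen and O3, and it is joined to C1. C1 is a methylene carbon: it holds H1, a second hydrogen and a propyl chain. O3 leads on to C5. C5 is doubly bonded to S6 and also bears a methylthio group. So S6 and H1 sit at the two ends of one chain of atoms: S6, C5, O3, C9, C1, H1.

I write the step down as drawn: `CCC[CH2:1][C@H:9](C)[O:3][C:5](SC)=[S:6]>>CCC/[CH:1]=[CH:9]/C.CS[C:5](=[O:3])[SH:6]`

The step drawn here, read from left to right, is a Chugaev elimination.

Now I list the changes. H1-S6 forms. H1-C1 breaks. C9-O3 breaks. C1-C9 rises to a double bond. O3-C5 rises to a double bond. C5-S6 drops to a single bond. One molecule becomes two. At the saddle point the reacting atoms form a ring of six atoms.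

I fix the geometries. The saddle point and the minima on both sides were optimised at B3LYP-D3(BJ)/def2-SVP. Every other level here is a single point on those geometries.

The questions are plain. How high is the barrier at the geometry's own level? What is the reaction energy? How far does each number differ from one level to the next?

I settle the convention. Energies are given in electronic energy at B3LYP-D3(BJ)/def2-SVP in the gas phase and a barrier is counted from the reactant at its lowest located minimum, unless something else is named.

I start at home. The calculation gives a barrier that comes to 33.1 kcal/mol above the reactant at its lowest located minimum, in electronic energy at B3LYP-D3(BJ)/def2-SVP in the gas phase. Beside it stands a 13.1 kcal/mol reaction energy between the separate, relaxed molecules of the two sides, in electronic energy at B3LYP-D3(BJ)/def2-SVP in the gas phase.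

Next I keep the basis set and change the functional, which brings me to PBE0-D3(BJ)/def2-SVP. On those geometries I now have a barrier that comes to 35.7 kcal/mol above the reactant at its lowest located minimum, in electronic energy at PBE0-D3(BJ)/def2-SVP//B3LYP-D3(BJ)/def2-SVP in the gas phase. With it comes a 16.8 kcal/mol reaction energy between the separate, relaxed molecules of the two sides, in electronic energy at PBE0-D3(BJ)/def2-SVP//B3LYP-D3(BJ)/def2-SVP in the gas phase. I note the shift: from B3LYP-D3(BJ)/def2-SVP to PBE0-D3(BJ)/def2-SVP//B3LYP-D3(BJ)/def2-SVP the barrier, counted from the reactant at its lowest located minimum, rises by 2.6 kcal/mol; both barriers are in electronic energy in the gas phase.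

Now I keep that functional and change the basis set, which gives PBE0-D3(BJ)/def2-TZVP. Here I have a barrier that comes to 34.7 kcal/mol above the reactant at its lowest located minimum, in electronic energy at PBE0-D3(BJ)/def2-TZVP//B3LYP-D3(BJ)/def2-SVP in the gas phase. The two sides stand apart by a 12.8 kcal/mol reaction energy between the separate, relaxed molecules of the two sides, in electronic energy at PBE0-D3(BJ)/def2-TZVP//B3LYP-D3(BJ)/def2-SVP in the gas phase. Again the shift: from B3LYP-D3(BJ)/def2-SVP to PBE0-D3(BJ)/def2-TZVP//B3LYP-D3(BJ)/def2-SVP the barrier, counted from the reactant at its lowest located minimum, rises by 1.6 kcal/mol; both barriers are in electronic energy in the gas phase.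

I hold that basis set and take the next functional, ωB97X-D/def2-TZVP. On the same geometries I get a barrier that comes to 38.0 kcal/mol above the reactant at its lowest located minimum, in electronic energy at ωB97X-D/def2-TZVP//B3LYP-D3(BJ)/def2-SVP in the gas phase. Its partner is a 10.6 kcal/mol reaction energy between the separate, relaxed molecules of the two sides, in electronic energy at ωB97X-D/def2-TZVP//B3LYP-D3(BJ)/def2-SVP in the gas phase. I write down the shift: from B3LYP-D3(BJ)/def2-SVP to ωB97X-D/def2-TZVP//B3LYP-D3(BJ)/def2-SVP the barrier, counted from the reactant at its lowest located minimum, rises by 4.9 kcal/mol; both barriers are in electronic energy in the gas phase.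

One level remains, M06-2X/def2-TZVP, on the same basis set. The calculation arrives at a barrier that comes to 41.4 kcal/mol above the reactant at its lowest located minimum, in electronic energy at M06-2X/def2-TZVP//B3LYP-D3(BJ)/def2-SVP in the gas phase. Alongside stands a 12.8 kcal/mol reaction energy between the separate, relaxed molecules of the two sides, in electronic energy at M06-2X/def2-TZVP//B3LYP-D3(BJ)/def2-SVP in the gas phase. Last comes the shift: from B3LYP-D3(BJ)/def2-SVP to M06-2X/def2-TZVP//B3LYP-D3(BJ)/def2-SVP the barrier, counted from the reactant at its lowest located minimum, rises by 8.3 kcal/mol; both barriers are in electronic energy in the gas phase.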